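Question: for the ring closure `C/[CH:5]=[CH:8]/[CH:3]=[N:9]\O>>C[CH:5]1[N:9](O)[CH:3]=[CH:8]1`, what did a forecast made from the structures alone say about the barrier, the length of the new bond and the look of the transition state, and what does the calculation give for each?

The forecaster could see the two drawn structures, the bonds that change, and the method and medium that were to be used. It could see no energy, no length and no bond order. The reactant `C/[CH:5]=[CH:8]/[CH:3]=[N:9]\O` is an open chain of four reacting atoms, C5, C8, C3 and N9, with a methyl group on C5 and a hydroxyl group on N9. In the product `C[CH:5]1[CH:8]=[CH:3][N:9]1O` these four atoms are joined into a ring. The bond C5-N9 forms. C8-C5 drops to a single bond, C3-C8 rises to a double bond, and C3-N9 drops to a single bond. At the saddle point the reacting atoms make up a ring of four atoms.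

The forecaster reasoned that this is a thermal electrocyclic closure in which both ends of the chain must twist in the same sense. It reasoned that the end orbitals would overlap only once that twist had gone some way. In the forecaster's view the nitrogen end, with its lone pair and its hydroxyl oxygen, would be a poorer partner for the new bond than a carbon end. The forecaster thought that the methyl group would count for little electronically. The forecaster judged the step to be strongly endothermic, since it thought that a conjugated chain would be given up for a small ring with a pyramidal nitrogen. From that endothermicity it inferred that the transition state should lie late, with the ring largely made and the new bond already short for a bond in the making. The barrier was expected to be that of an ordinary closure of this kind with a surcharge for the endothermicity and for the heteroatom end.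

Now the calculation, beginning with the geometry. The optimised saddle point carries a single imaginary frequency of 644i cm-1, and along the path the bonds change in one stage. For the new bond the optimised structure has a C5-N9 distance of 2.18 Å at the transition state, to be set against a C5-N9 distance of 1.53 Å at the product end of the path. On this length, the blind forecast of 2.05 Å for C5-N9 at the transition state came out 0.13 Å too short, which counts as a hit.

How far have the bonds come at that point? A word on definitions is needed here: charges are IAO charges and bond orders are Wiberg bond orders in the IAO basis, at B3LYP-D3(BJ)/def2-SVP. The new bond shows a C5-N9 bond order of 0.55 at the transition state, and C5-N9 has made 55% of its change in bond order. Around the ring the calculation finds a C8-C5 bond order of 1.26, a C3-C8 bond order of 1.66 and a C3-N9 bond order of 1.27. The two ends of the chain can be followed by their charges as well. C5 goes from a charge of -0.09 e on C5 at the reactant end of the path to a charge of -0.03 e on C5 at the transition state. N9 goes from a charge of -0.12 e on N9 at the reactant end of the path to a charge of -0.17 e on N9 at the transition state. As to where the saddle point lies along the path, the blind forecast that the transition state would be late does not hold: this is a central transition state.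

The energies remain, and their convention comes before them: unless something else is named, an energy here is an electronic energy at ωB97M-V/def2-TZVP on geometries from B3LYP-D3(BJ)/def2-SVP in the gas phase, and a barrier is counted from the minimum at the reactant end of the path. Between its two ends the step has a reaction energy of 23.0 kcal/mol in electronic energy between the minima at the two ends of the path at ωB97M-V/def2-TZVP//B3LYP-D3(BJ)/def2-SVP in the gas phase. The climb to the saddle point comes out as a 67.0 kcal/mol barrier in electronic energy above the minimum at the reactant end of the path at ωB97M-V/def2-TZVP//B3LYP-D3(BJ)/def2-SVP in the gas phase. The blind forecast of 42.0 kcal/mol for the barrier in electronic energy above the minimum at the reactant end of the path at ωB97M-V/def2-TZVP//B3LYP-D3(BJ)/def2-SVP in the gas phase came out 25.0 kcal/mol too low.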